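Looking at `C/[CH:8]=[CH:3]/O` and `[H]/N=[C:4](\C)[NH2:5]` on the board, the forecaster thought at once of a four-centre exchange. It reasoned that C4, N5, C8 and C3 would be tied into one small cyclic array at the transition state. Such an array, the forecaster argued, should overlap poorly, so a large barrier was expected whatever groups hang on it. The forecaster reasoned, mistakenly, that the hydroxyl group would push density onto C3 (in an enol it goes to the far carbon, C8), and it thought that C4 would be the electrophilic end of the amidine. That supposed polarity, in the forecaster's view, should take something off the barrier. The forecaster judged that the trade of bonds should be close to thermoneutral or mildly in favour of the product. From that balance it expected a central transition state. Both forming bonds were expected to be stretched beyond their final lengths but engaged. The forecaster thought the carbon-carbon contact would be the longer of the two.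

Let us write down what the drawn structures require before we look at any number. Between the reactants and the product `[H]/N=[C:4](\C)[C@H:3](O)[C@@H:8](C)[NH2:5]`, C4-C3 forms and N5-C8 forms. C4-N5 breaks. C3-C8 drops to a single bond. The amino group that sits on C4 in the amidine sits on C8 in the product, and C3 keeps its hydroxyl group. The four reacting atoms make a ring of four at the saddle point.

The RGD1 data set gives the saddle point and the energies: electronic energies at B3LYP-D3/TZVP in the gas phase, each side as the set optimised it, each molecule on its own. Ours, on the set's geometries, are the bond orders (Wiberg, IAO basis) and the IAO charges, at B3LYP-D3(BJ)/def2-SVP. The set assigned the saddle point to this reaction with a trained classifier, and it reports no path followed from it at a DFT level.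

We ask about the geometry of that ring. The calculation gives C4-C3 at 1.82 Å and N5-C8 at 2.03 Å and C4-N5 at 1.52 Å at the transition state. The guess that the carbon-carbon contact would be the longer of the two forming bonds does not hold. For the bond orders we find C4-C3 with a bond order of 0.58 and N5-C8 with a bond order of 0.42. The breaking bond appears as C4-N5 with a bond order of 0.89, and the former double bond as C3-C8 with a bond order of 1.18. On how far each has come: C4-C3 stands at 60% of its change in bond order, and N5-C8 stands at 41% of its change in bond order. For the amidine bond, C4-N5 stands at 25% of its change in bond order. Over the ring, on average the three forming and breaking bonds stand at 42% of their change in bond order. The charges at the two amidine atoms come out as C4 with a charge of 0.25 e and N5 with a charge of -0.44 e.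

Now the energies. The calculation gives a barrier above the separate reactants that comes to 52.2 kcal/mol. For the balance of the two sides it gives a reaction energy of -12.9 kcal/mol. The way back has a 65.1 kcal/mol reverse barrier above the product.

We go through the items one at a time. On the height: the blind forecast of 50.0 kcal/mol for the barrier came out 2.2 kcal/mol too low. On the carbon-carbon distance: the blind forecast of 2.15 Å for C4-C3 at the transition state came out 0.33 Å too long. On the carbon-nitrogen distance: the forecast of 2.05 Å for N5-C8 came out 0.02 Å too long, which counts as a hit. On the position of the saddle point: the blind forecast that the transition state would be central holds: the transition state is central.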